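`F/[CH:2]=[CH:8]/[CH:4]=[CH2:6].C[C:7](C)=[CH:1]C=O`

The reacting atoms form a ring of six, C2, C8, C4, C6, C7 and C1 in that sequence around it, and the reaction as drawn shows where each of them comes from: `F/[CH:2]=[CH:8]/[CH:4]=[CH2:6].C[C:7](C)=[CH:1]C=O>>C[C:7]1(C)[CH2:6][CH:4]=[CH:8][C@H:2](F)[C@@H:1]1C=O`. As drawn, from left to right, this step is a Diels-Alder reaction. C2, C8, C4 and C6 make up the chain of the first molecule, with the fluorine on C2 at one end and a methylene at C6 at the other. C7 and C1 are the alkene carbons of the second molecule, with two methyl groups on C7 and the formyl group on C1. Two bonds form, C6-C7 and C2-C1, and they close the ring. C7-C1 drops to a single bond, as do C6-C4 and C8-C2, while C4-C8 rises to a double bond. The transition state is endo, with formyl as the reference group, and s-cis.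

One and the same saddle point can be quoted as several numbers. How high is it in each kind of energy? And how far does the number move when the level of theory changes on the same structures?

A reference comes before any number: here the level is ωB97M-V/def2-TZVP//B3LYP-D3(BJ)/def2-SVP in the gas phase, energies are told in electronic energy and a barrier is measured from the separated molecules, save where something else is named. The bare electronic energy comes first, and the saddle point carries a 21.2 kcal/mol barrier in electronic energy above the separated molecules at ωB97M-V/def2-TZVP//B3LYP-D3(BJ)/def2-SVP in the gas phase. Next comes a 23.3 kcal/mol barrier in electronic energy with zero-point energy above the separated molecules at ωB97M-V/def2-TZVP//B3LYP-D3(BJ)/def2-SVP in the gas phase. Beside the bare value, at B3LYP-D3(BJ)/def2-SVP in the gas phase, electronic energy with zero-point energy in place of electronic energy raises the barrier, counted from the separated molecules, by 2.1 kcal/mol. Then the calculation has a 22.1 kcal/mol barrier in enthalpy above the separated molecules at ωB97M-V/def2-TZVP//B3LYP-D3(BJ)/def2-SVP in the gas phase. Free energy enters with a 37.1 kcal/mol barrier in free energy (harmonic, 1 atm) above the separated molecules at ωB97M-V/def2-TZVP//B3LYP-D3(BJ)/def2-SVP in the gas phase. On the energies of the geometry's own level, at B3LYP-D3(BJ)/def2-SVP in the gas phase, free energy (harmonic, 1 atm) in place of electronic energy raises the barrier, counted from the separated molecules, by 15.9 kcal/mol. The treatment of the low modes is the next choice, and it brings a 37.5 kcal/mol barrier in free energy (low modes after Grimme, 1 atm) above the separated molecules at ωB97M-V/def2-TZVP//B3LYP-D3(BJ)/def2-SVP in the gas phase.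

The standard state of a free energy for dissolved species is the fixed concentration at which each species is taken to be present. On that footing the harmonic treatment gives a 35.2 kcal/mol barrier in free energy (harmonic, 1 M) above the separated molecules at ωB97M-V/def2-TZVP//B3LYP-D3(BJ)/def2-SVP in the gas phase. The other treatment of the low modes gives a 35.6 kcal/mol barrier in free energy (low modes after Grimme, 1 M) above the separated molecules at ωB97M-V/def2-TZVP//B3LYP-D3(BJ)/def2-SVP in the gas phase.

The kind of energy now returns to the electronic one, the structures stay fixed, and the level of theory is what changes. Level after level on the same structures (the saddle point and the minima on both sides, from B3LYP-D3(BJ)/def2-SVP), the barrier in electronic energy above the separated molecules in the gas phase reads 15.2 kcal/mol at B3LYP-D3(BJ)/def2-SVP, 19.3 kcal/mol at B3LYP-D3(BJ)/def2-TZVP, 20.1 kcal/mol at M06-2X/def2-TZVP, 19.0 kcal/mol at ωB97X-D/def2-SVP and 21.2 kcal/mol at ωB97M-V/def2-TZVP. Taking the other levels one at a time against that of the geometry, from B3LYP-D3(BJ)/def2-SVP to B3LYP-D3(BJ)/def2-TZVP//B3LYP-D3(BJ)/def2-SVP the barrier, counted from the separated molecules, rises by 4.1 kcal/mol; both barriers are in electronic energy in the gas phase. For the second of them, from B3LYP-D3(BJ)/def2-SVP to M06-2X/def2-TZVP//B3LYP-D3(BJ)/def2-SVP the barrier, counted from the separated molecules, rises by 4.9 kcal/mol; both barriers are in electronic energy in the gas phase. For the third, from B3LYP-D3(BJ)/def2-SVP to ωB97X-D/def2-SVP//B3LYP-D3(BJ)/def2-SVP the barrier, counted from the separated molecules, rises by 3.8 kcal/mol; both barriers are in electronic energy in the gas phase.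

What remains is where the step leads. The step has a reaction energy of -26.6 kcal/mol in electronic energy between the minima at the two ends of the path at B3LYP-D3(BJ)/def2-SVP in the gas phase. It also has a reaction energy of -32.3 kcal/mol in electronic energy between the minima at the two ends of the path at ωB97M-V/def2-TZVP//B3LYP-D3(BJ)/def2-SVP in the gas phase.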